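Take the structures as drawn: `C[C:5](C)=[S+:9][O-:7].C[Si](C)(C)[C:3]#[CH:4]>>C[Si](C)(C)[C:3]1=[CH:4][C:5](C)(C)[S:9][O:7]1`. C5 carries two methyl groups and is double-bonded to S9, which carries O7; S9 has the formal positive charge and O7 the formal negative one. On the other partner, C3 carries the trimethylsilyl group, C4 carries a hydrogen, and a triple bond joins the two. What has to change? The product shows a five-membered ring of C3, C4, C5, S9 and O7. C5-C4 and O7-C3 are the two new bonds, C5-S9 drops to a single bond, and a double bond joins C3 and C4 in the ring.

The step drawn here, read from left to right, is a 1,3-dipolar cycloaddition of a sulfine (a thiocarbonyl oxide) to an alkyne.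

What could be said of the cost from the drawing alone? The forecaster reasoned that an alkyne would be a stiff and unwilling partner. It reasoned that bending the triple bond would cost real energy. It judged that the sulfine was not strongly activated. The forecaster thought the methyl groups on C5 and the silyl group would add to the cost of closing the ring. On all this the barrier should not be low.

And the balance of the step? Two sigma bonds should replace one alkyne pi bond and one weak carbon-sulfur pi bond, which would be a clear gain. The forecaster reasoned that the ring and its weak sulfur-oxygen single bond would pay some of that back. It reasoned that the lost delocalisation of the sulfine would cost energy too. Overall the step should release energy, though the forecaster expected no enormous amount.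

Every number needs its terms: energies are given in electronic energy at ωB97M-V/def2-TZVP//B3LYP-D3(BJ)/def2-SVP in the gas phase, unless something else is named, and a barrier is counted from the separated molecules. How high, then, is the saddle point? The calculation finds a 21.2 kcal/mol barrier in electronic energy above the separated molecules at ωB97M-V/def2-TZVP//B3LYP-D3(BJ)/def2-SVP in the gas phase. The blind forecast of 23.0 kcal/mol for the barrier in electronic energy above the separated molecules at ωB97M-V/def2-TZVP//B3LYP-D3(BJ)/def2-SVP in the gas phase lies 1.8 kcal/mol over the calculated value and counts as a hit.

Does that number stay put when the method changes and the geometries do not? With the saddle point and the minima on both sides kept as optimised at B3LYP-D3(BJ)/def2-SVP, the barrier in electronic energy above the separated molecules in the gas phase comes to 9.8 kcal/mol at B3LYP-D3(BJ)/def2-SVP, 9.7 kcal/mol at B3LYP-D3(BJ)/6-31G(d), 13.5 kcal/mol at M06-2X/6-31G(d) and 21.2 kcal/mol at ωB97M-V/def2-TZVP. Set against the level that produced the geometries, in electronic energy in the gas phase, the change from B3LYP-D3(BJ)/def2-SVP to B3LYP-D3(BJ)/6-31G(d)//B3LYP-D3(BJ)/def2-SVP moves the barrier, counted from the separated molecules, by 0.1 kcal/mol, which counts as about the same. The second comparison brings a different functional: in electronic energy in the gas phase, the change from B3LYP-D3(BJ)/def2-SVP to M06-2X/6-31G(d)//B3LYP-D3(BJ)/def2-SVP raises the barrier, counted from the separated molecules, by 3.7 kcal/mol.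

What of a surrounding medium, and can one continuum model be trusted alone? Each of the two solvents was tried with two models. Going from the gas phase to a conductor-like polarizable continuum model of acetonitrile at B3LYP-D3(BJ)/def2-SVP, in electronic energy, raises the barrier, counted from the separated molecules, by 3.9 kcal/mol, and going from the gas phase to the SMD (solvation model based on density) continuum model of acetonitrile at B3LYP-D3(BJ)/def2-SVP, in electronic energy, raises the barrier, counted from the separated molecules, by 3.0 kcal/mol. Going from the gas phase to a conductor-like polarizable continuum model of toluene at B3LYP-D3(BJ)/def2-SVP, in electronic energy, raises the barrier, counted from the separated molecules, by 2.1 kcal/mol, and going from the gas phase to the SMD (solvation model based on density) continuum model of toluene at B3LYP-D3(BJ)/def2-SVP, in electronic energy, raises the barrier, counted from the separated molecules, by 1.7 kcal/mol.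

Where does the step lead? The path ends with a -35.3 kcal/mol reaction energy in electronic energy between the minima at the two ends of the path at ωB97M-V/def2-TZVP//B3LYP-D3(BJ)/def2-SVP in the gas phase. The geometry's own level gives a -44.2 kcal/mol reaction energy in electronic energy between the minima at the two ends of the path at B3LYP-D3(BJ)/def2-SVP in the gas phase. The calculation also has a -41.0 kcal/mol reaction energy in electronic energy between the separate, relaxed molecules of the two sides at ωB97M-V/def2-TZVP//B3LYP-D3(BJ)/def2-SVP in the gas phase. Concerning the overall balance, the blind forecast of -32.0 kcal/mol for the reaction energy in electronic energy between the separate, relaxed molecules of the two sides at ωB97M-V/def2-TZVP//B3LYP-D3(BJ)/def2-SVP in the gas phase lies 9.0 kcal/mol over the calculated value.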